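`C[C:5](=[O:6])[C:1](c1ccco1)=[C:7]=[O:10].[CH:8]#[CH:4]>>C[c:5]1[o:6][cH:8][cH:4][c:7](=[O:10])[c:1]1-c1ccco1`

`C[C:5](=[O:6])[C:1](C(F)(F)F)=[C:7]=[O:10].[CH:8]#[CH:4]>>C[c:5]1[o:6][cH:8][cH:4][c:7](=[O:10])[c:1]1C(F)(F)F`

As drawn, from left to right, either reaction is a [4+2] cycloaddition of an alpha-oxoketene with an alkyne to a 4H-pyran-4-one.

In the 2-furyl member and the trifluoromethyl member alike, the alkyne partner is plain acetylene, C8 and C4 joined by a triple bond, each carrying one hydrogen. The other partner in both is a ketene with an acetyl group on it: C1 is double-bonded to C7, C7 is double-bonded to O10, and C1 also carries C5, the carbonyl carbon of the acetyl group, with its methyl and its oxygen O6. Two bonds form, O6-C8 and C7-C4, and as drawn no bond breaks. In the same step O6-C5 drops to a single bond, C1-C7 drops to a single bond, C5-C1 rises to a double bond, and C8-C4 drops to a double bond. The one change is the group on C1: a five-membered ring with one oxygen in the 2-furyl member, and a carbon with three fluorines in the trifluoromethyl member. C1 takes part in neither new bond, and it is bonded directly to C7, an atom of the new C7-C4 bond. Each product has a six-membered ring with one ring oxygen. In it the methyl sits on C5, the carbonyl oxygen O10 on C7, and the changed group on C1.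

One set of geometries, from B3LYP-D3(BJ)/def2-SVP, serves both levels; the kind of energy and the medium stay the same throughout: electronic energy, in the gas phase; no lower barrier is named where the two lie within 1.0 kcal/mol; for either member a barrier is the height above the separated molecules. The 2-furyl member comes to a barrier of 17.5 kcal/mol at B3LYP-D3(BJ)/def2-SVP, the trifluoromethyl member to one of 15.1 kcal/mol; between the two lies a gap of 2.4 kcal/mol, the trifluoromethyl member being the lower. At ωB97M-V/def2-TZVP, the 2-furyl member has a barrier of 23.3 kcal/mol and the trifluoromethyl member one of 22.4 kcal/mol; with 0.9 kcal/mol between the two, the barriers are too close to call. Set against B3LYP-D3(BJ)/def2-SVP, ωB97M-V/def2-TZVP moves the 2-furyl member's barrier by +5.8 kcal/mol and the trifluoromethyl member's by +7.3 kcal/mol: the gap (the trifluoromethyl member's barrier less the 2-furyl member's) goes from -2.4 kcal/mol to -0.9 kcal/mol and so moves by 1.5 kcal/mol. Taking the counted pairs of the class together, 301 pairs of 218 reactions, a single barrier moves by a median of 7.6 kcal/mol, the gap of a pair by a median of 0.5 kcal/mol, signs left aside; eight of ten gaps stay within 0.9 kcal/mol; 196 of the pairs have a gap that is called at B3LYP-D3(BJ)/def2-SVP: at ωB97M-V/def2-TZVP the order is kept in 168 of these, turned round in none and too close to call in 28; this pair is among those counted. If a further pair of this class is in question, what the gap is at B3LYP-D3(BJ)/def2-SVP serves as the estimate at ωB97M-V/def2-TZVP, and eight of ten stay within 0.9 kcal/mol of that; a single barrier is another matter: its median move, 7.6 kcal/mol, is at least twice the gap's, 0.5 kcal/mol; what is counted is what the change of level does to a pair's gap, not the error of either level. With 1.5 kcal/mol, the move of this pair's gap lies beyond the allowance of 0.9 kcal/mol; the pair's order, called at B3LYP-D3(BJ)/def2-SVP, comes too close to call at ωB97M-V/def2-TZVP.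

How often such an estimate holds was counted on some computed cases of the class; for further cases it may hold less often.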